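`C[N:3]([SiH3:5])[C:6](C1CC1)=[O:4]`

Start with the nitrogen, N3. It carries three groups: a methyl group, a silyl group through Si5, and the carbonyl carbon C6. C6 in turn bears a cyclopropyl ring and a double bond to O4. The silicon, Si5, bears three hydrogens besides N3, and O4 has C6 as its one neighbour. The reaction as drawn is `C[N:3]([SiH3:5])[C:6](C1CC1)=[O:4]>>C/[N:3]=[C:6](\C1CC1)[O:4][SiH3:5]`.

The step drawn here, read from left to right, is a 1,3-shift of a silyl group from nitrogen to oxygen.

What changes between the two ends? Si5-O4 forms and Si5-N3 breaks. N3-C6 rises to a double bond, and C6-O4 drops to a single bond. The methyl group stays on N3, the cyclopropyl ring stays on C6, and the silyl group ends on O4.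

How high is the barrier to this change? One and the same saddle point can be quoted with several numbers, each of them correct, so the terms come first. What follows is electronic energy at ωB97M-V/def2-TZVP on geometries from B3LYP-D3(BJ)/def2-SVP in the gas phase wherever nothing else is named, with each barrier counted from the reactant at its lowest located minimum. In the calculation, the saddle point stands at a barrier in electronic energy above the reactant at its lowest located minimum at ωB97M-V/def2-TZVP//B3LYP-D3(BJ)/def2-SVP in the gas phase that comes to 11.2 kcal/mol.

Does that number stay put when the energy is taken at other levels on the same structures? On the geometries optimised at B3LYP-D3(BJ)/def2-SVP, the saddle point's and those of the minima on both sides, the barrier in electronic energy above the reactant at its lowest located minimum in the gas phase comes to 13.3 kcal/mol at B3LYP-D3(BJ)/def2-SVP, 11.7 kcal/mol at PBE0-D3(BJ)/def2-SVP, 12.2 kcal/mol at ωB97X-D/def2-TZVP and 11.2 kcal/mol at ωB97M-V/def2-TZVP. Two of these entries form a direct pair: set against B3LYP-D3(BJ)/def2-SVP, PBE0-D3(BJ)/def2-SVP//B3LYP-D3(BJ)/def2-SVP lowers the barrier, counted from the reactant at its lowest located minimum, by 1.6 kcal/mol, both in electronic energy in the gas phase.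

What does a surrounding continuum do to the barrier? Two solvents come in, each through two continuum models. For the first solvent, going from the gas phase to a conductor-like polarizable continuum model of toluene at B3LYP-D3(BJ)/def2-SVP, in electronic energy, moves the barrier, counted from the reactant at its lowest located minimum, by 0.0 kcal/mol, which counts as about the same. With its second model, going from the gas phase to the SMD (solvation model based on density) continuum model of toluene at B3LYP-D3(BJ)/def2-SVP, in electronic energy, moves the barrier, counted from the reactant at its lowest located minimum, by 0.2 kcal/mol, which counts as about the same. For the other solvent, going from the gas phase to a conductor-like polarizable continuum model of acetonitrile at B3LYP-D3(BJ)/def2-SVP, in electronic energy, moves the barrier, counted from the reactant at its lowest located minimum, by 0.1 kcal/mol, which counts as about the same. With its second model, going from the gas phase to the SMD (solvation model based on density) continuum model of acetonitrile at B3LYP-D3(BJ)/def2-SVP, in electronic energy, moves the barrier, counted from the reactant at its lowest located minimum, by 0.5 kcal/mol, which counts as about the same.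

Where does the step lead? The step shows a reaction energy in electronic energy between the minima at the two ends of the path at B3LYP-D3(BJ)/def2-SVP in the gas phase that comes to 6.3 kcal/mol. The same step shows a reaction energy in electronic energy between the minima at the two ends of the path at ωB97M-V/def2-TZVP//B3LYP-D3(BJ)/def2-SVP in the gas phase that comes to 4.9 kcal/mol.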